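The bonds that have to change in `O=[C:9]1[CH2:1]/[C:5](=C\c2ccoc2)[O:6]1>>O=[C:9]=[O:6].C(c1ccoc1)=[C:5]=[CH2:1]` are four: C1-C9 and O6-C5 break, C1-C5 rises to a double bond, and C9-O6 rises to a double bond. As drawn, from left to right, this step is a loss of carbon dioxide from a 4-alkylidene beta-lactone to an allene.

The lactone ring of `O=[C:9]1[CH2:1]/[C:5](=C\c2ccoc2)[O:6]1` has four members. Going round it from the carbonyl carbon, the atoms are C9, C1, C5 and O6, and O6 links back to C9. C9 bears the carbonyl oxygen, an atom without a label that is bonded to C9 alone. C1 is a methylene carbon with two hydrogens, set between C9 and C5. C5 carries no hydrogen: inside the ring it is bonded to C1 and O6, and outside the ring it has a double bond to a carbon that bears one hydrogen and a furan ring. That furan ring is joined through a ring carbon with no bond to the furan oxygen. O6 is the ring oxygen of the ester group, bonded to C9 and C5.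

Two molecules stand on the right-hand side. The first, `O=[C:9]=[O:6]`, is carbon dioxide: C9 is its central carbon, with the carbonyl oxygen and O6 as its two doubly bonded oxygens. The second, `[CH2:1]=[C:5]=Cc1ccoc1`, is the allene: C5 is its central carbon, with one double bond to C1 and one to the carbon that bears the furan ring, and C1 is its methylene end. Counted by atoms, carbon dioxide takes C9, O6 and the carbonyl oxygen, and the allene holds the seven other carbon atoms and the furan oxygen.

The two bonds that break, C1-C9 and O6-C5, stand opposite each other in the four-membered ring. The other two ring bonds, C1-C5 and C9-O6, stay in place and become double bonds, one in each product. The double bond from C5 to the carbon bearing the furan ring is drawn double on both sides. A path followed down from the saddle point joins this reactant to these two products.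

Energies are electronic, at B3LYP-D3(BJ)/def2-SVP in the gas phase, counted from the minimum at the reactant end of the path; how far a bond has come means the share made of its change in Wiberg bond order between the path's two ends. The barrier comes to 48.8 kcal/mol, the reaction energy to -2.7 kcal/mol. The saddle point in numbers: C1-C9 1.82 Å (bond order 0.52) and O6-C5 2.10 Å (bond order 0.22). 61%: so far, on the mean, the two breaking bonds have come at the saddle point; over 39 steps of the class, computed alike, the median is 61%, and the middle eight tenths run from 60% to 63%: this step lies at that median. These steps split at their median reaction energy, -3.5 kcal/mol: the more downhill half has its saddle points at a median of 62%, the other half at 61%: within a point of each other: in this class the two halves do not part; this step is of the less downhill half. Three classes computed alike, in the order of their median reaction energies, each with that median and with the median of how far the bonds have come at its saddle points: 231 steps of the kind a diimide reduction of an alkene: -71.4 kcal/mol, 21%; 84 steps of the kind a transfer of two hydrogens from formic acid to an imine, drawn as one step: -19.2 kcal/mol, 50%; this step's own class, 39 steps: -3.5 kcal/mol, 61%. Of every 100 steps of this step's class 0 have the bond in C1-C9's place further along at the saddle point, 97 the one in O6-C5's place, and in 3 the two are level or no call can be made; in this step O6-C5 is the further along. A next step of this step's class has 2 points to allow for around the class's median: eight of ten or more of its steps keep within that.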